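How high is the barrier for this step? Good question, and the drawing is the place to begin.

`[Pd+:1]<-1<-2(<-[CH2:2]=[CH2:5]1)(<-[P:4](c1ccccc1)(CC[P:3]2(c1ccccc1)c1ccccc1)c1ccccc1)[c:6]1cc(C#Cc2csc(C)n2)cc(c1)F>>[Pd+:1]<-12<-3(<-[P:3](c4ccccc4)(c4ccccc4)CC[P:4]3(c3ccccc3)c3ccccc3)<-[c:6]3([CH2:2][CH2:5]2)[cH]1c(F)cc(c3)C#Cc1csc(n1)C`

What happens here is an insertion of an alkene into a bond between cationic palladium and an aryl carbon. Arrows mark atoms through which ligands lend electrons to the metal, and arrows from neighbouring carbons stand for one side-on hold. The source of both geometries and energies is OrbMol v2, a neural network potential. Now take stock of what sits on the metal. Pd1 holds the aryl ring through C6, the alkene through C2 and C5, and a phosphorus chelate through P3 and P4. The ligands on Pd1 at the start include bis(diphenylphosphino)ethane. The aryl ring carries a fluorine and an alkyne that leads on to a methylthiazole. The complex holds a single positive charge in all, and no counterion was included. The alkene starts in the plane of the other ligands, so no turn from an upright form is in the barrier. On Pd1, C6 lies opposite P4 at the start and C5 opposite P3 at the end, and no rearranged form was computed. Now read across to the other side of the drawing. In the drawing C6-C2 forms while Pd1-C2 breaks, Pd1-C6 loosens, Pd1-C5 becomes a plain single bond and C5-C2 drops from a double to a single bond. The ring that moved stays on Pd1 at the end, side-on through C6 and its neighbour.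

The forecaster saw the drawing, the kind of step, the method and a note on the starting form, but no number. The forecaster began with the metal: a cationic palladium centre was electron-hungry, gave little back to the alkene and held it only moderately well. It reasoned that the chelating diphosphine enforced a square arrangement and kept the aryl carbon and the alkene side by side, the arrangement a shift needed. The aryl group was thought ready to move, its ring able to tilt and reach C2 with its pi cloud while still touching the metal, which put the barrier below that of a simple alkyl shift. The fluorine and the alkynyl group withdrew a little electron density and were judged to add only marginally to the climb, and the remote thiazole was given no direct role. The step was pictured as clearly downhill, with a carbon-carbon sigma bond replacing a pi bond and the ring's ipso and ortho carbons filling the vacated site. That hold counted as weaker than a true ligand, and the fluorine was taken to trim the ring's donation further, which held back the release. At the saddle point the forecaster pictured a three-centre arrangement, with the forming bond at a length typical of aryl shifts and the bond from the metal to the ring stretched only slightly.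

Now the calculation, beginning with the new bond. C6-C2 passes from 2.70 Å in the first minimum to 2.03 Å at the transition state and to 1.52 Å in the second minimum. The guess for C6-C2 at the saddle, 2.00 Å, ended up 0.03 Å too short. Turn next to the bond from the metal to the ring. Pd1-C6 moves from 2.06 Å in the first minimum to 2.14 Å at the saddle point. The guess for Pd1-C6 in the transition state, 2.12 Å, proved 0.02 Å too short. The alkene carbons come after that. Pd1-C2 stands at 2.30 Å in the transition structure, against 2.32 Å in the first minimum and 2.77 Å in the second minimum. C5-C2 is 1.36 Å in the first minimum, 1.43 Å at the transition state and 1.53 Å in the second minimum. Pd1-C5 goes from 2.10 Å at the transition state to 2.07 Å in the second minimum. The chelate completes the geometry. At the saddle point Pd1-P4 reads 2.29 Å; it is 2.36 Å in the first minimum and 2.23 Å in the second minimum. Pd1-P3 stands at 2.32 Å in the transition state, against 2.27 Å in the first minimum and 2.37 Å in the second minimum.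

Now the energies, which answer your question. OrbMol v2 imitates ωB97M-V/def2-TZVPD; a small network trained at that level on like steps corrected its electronic energies. One convention remains to be stated. Barriers count from the starting minimum, as gas-phase electronic energy. From there the step takes a climb of 10.3 kcal/mol to the saddle point. A single initial conformer lies behind the barrier. On the barrier the forecaster named 14.0 kcal/mol, which is 3.7 kcal/mol too high. The other end of the profile completes the answer. The end lies 16.5 kcal/mol below the start. That leaves a barrier that comes to 26.8 kcal/mol for the way back. The guess for the end minus the start, -13.0 kcal/mol, turned out 3.5 kcal/mol too high.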